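The ring in which the bonds change holds five atoms, and the drawn reaction names them: `CC(=O)[C:6](C)=[N+:2]=[N-:5].FC(F)(F)[N:1]=[CH2:3]>>CC(=O)[C@@:6]1(C)[N:2]=[N:5][N:1](C(F)(F)F)[CH2:3]1`. As drawn, from left to right, this step is a 1,3-dipolar cycloaddition of a diazo compound to an imine. Partner A is `CC(=O)[C:6](C)=[N+:2]=[N-:5]`, which bears N2, N5 and C6, and partner B is `[CH2:3]=[N:1]C(F)(F)F`, which bears N1 and C3. Two bonds form, C6-C3 and N5-N1, so a ring of C6, N2, N5, N1 and C3 closes. As drawn, C6-N2 drops to a single bond, and C3-N1 drops to a single bond as well. C6 carries a methyl group and a carbonyl group, C3 is a methylene end, and N1 bears the trifluoromethyl group. Several questions stay open. Do the two new bonds come on in equal measure, or does one run ahead of the other? Which partner gives up electrons? What does it cost to bend each partner into the shape of the saddle point?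

The optimised saddle point has 1.99 Å for C6-C3 and 2.25 Å for N5-N1 at the transition state. The closed ring has C6-C3 measuring 1.55 Å at the product end of the path and N5-N1 measuring 1.39 Å. The saddle point also carries a single imaginary frequency of 482i cm-1. Of the stretching of the two forming bonds in the imaginary mode, C6-C3 makes up 80%. How far has each bond come? Charges are IAO charges and bond orders are Wiberg bond orders in the IAO basis, at B3LYP-D3(BJ)/def2-SVP. On that measure, C6-C3 stands at 52% of its change in bond order at the transition state, and N5-N1 stands at 25% of its change in bond order. Along the path N5-N1 lags behind C6-C3, and along the path the bonds change in one stage. The two forming bonds have made 38% of their change in bond order on average at the transition state, and the transition state is early.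

As for the electrons, partner A has given up 0.26 e of charge at the transition state, and partner B has taken up 0.26 e of charge at the transition state. The frontier orbitals of the two molecules can pair in two ways, and the gap from the HOMO of partner B to the LUMO of partner A at B3LYP-D3(BJ)/def2-SVP, 6.4 eV, is larger than the gap from the HOMO of partner A to the LUMO of partner B at B3LYP-D3(BJ)/def2-SVP, 4.8 eV.

The remaining questions concern energy. The level is ωB97M-V/def2-TZVP//B3LYP-D3(BJ)/def2-SVP in the gas phase, the energies are given in electronic energy and a barrier is counted from the complex of the two partners, unless something else is named. For the bending of the two molecules, the calculation finds that the electronic distortion energy of partner B at B3LYP-D3(BJ)/def2-SVP in the gas phase, 14.4 kcal/mol, is smaller than that of partner A, 23.1 kcal/mol. Against that cost stands an electronic interaction energy of -27.6 kcal/mol between the two distorted partners at the transition state at B3LYP-D3(BJ)/def2-SVP in the gas phase. How high is the barrier? The computed climb is a barrier that comes to 18.9 kcal/mol in electronic energy above the complex of the two partners at ωB97M-V/def2-TZVP//B3LYP-D3(BJ)/def2-SVP in the gas phase. Where does the step end? Its end comes with a reaction energy of -14.6 kcal/mol in electronic energy between the minima at the two ends of the path at ωB97M-V/def2-TZVP//B3LYP-D3(BJ)/def2-SVP in the gas phase.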